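`[H]/N=[C:3]([O:9]C)/[CH:7]=[C:5](/C)[CH:2]=[CH2:1]`

A ring of six atoms at the saddle point, C1, C2, C3, C5, C7 and O9, is where the bonds change in this step: `[H]/N=[C:3]([O:9]C)/[CH:7]=[C:5](/C)[CH:2]=[CH2:1]>>C[O:9][CH:2]1[CH2:1][C:5]1(C)[CH:7]=[C:3]=N`. Start with the left side, which is an open chain. C3 carries the methoxy oxygen O9 and a nitrogen with its hydrogen, C7 ties C3 to C5, C5 bears a methyl group, and C2 and C1 make up the vinyl end on C5. On the right the methoxy group stands on C2, and C1, C2 and C5 have closed into a three-membered ring. Counting on the two drawings, two bonds form and one breaks. C5-C1 forms and closes that ring. C2-O9 forms and C3-O9 breaks, which hands the methoxy group from C3 to C2. Three more bonds change order: C2-C1 drops to a single bond, C5-C7 drops to a single bond, and C3-C7 rises to a double bond. The nitrogen stays on C3, now at the end of two double bonds in a row.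

Anyone planning a route wants to ask three things here. How high is the climb? What energy separates the two ends of the path? How far do those numbers differ from level to level?

The saddle point and the minima on both sides were optimised at B3LYP-D3(BJ)/def2-SVP in the gas phase, and every other level here is a single point on those geometries. What follows is electronic energy at B3LYP-D3(BJ)/def2-SVP in the gas phase wherever nothing else is named, with each barrier counted from the minimum at the reactant end of the path. For this step the calculation gives a barrier of 69.6 kcal/mol in electronic energy above the minimum at the reactant end of the path at B3LYP-D3(BJ)/def2-SVP in the gas phase. Alongside it stands a 24.9 kcal/mol reaction energy in electronic energy between the minima at the two ends of the path at B3LYP-D3(BJ)/def2-SVP in the gas phase.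

Now take the same basis set with the dispersion term removed. On those geometries the result is a barrier of 71.2 kcal/mol in electronic energy above the minimum at the reactant end of the path at B3LYP/def2-SVP//B3LYP-D3(BJ)/def2-SVP in the gas phase. Next to it stands a 24.9 kcal/mol reaction energy in electronic energy between the minima at the two ends of the path at B3LYP/def2-SVP//B3LYP-D3(BJ)/def2-SVP in the gas phase. At B3LYP-D3(BJ)/def2-SVP, in electronic energy, the D3(BJ) dispersion term lowers the barrier, counted from the minimum at the reactant end of the path, by 1.7 kcal/mol.

One more level remains, with a different method and a different basis set. Here, on the same geometries, the result is a barrier of 76.3 kcal/mol in electronic energy above the minimum at the reactant end of the path at M06-2X/def2-TZVP//B3LYP-D3(BJ)/def2-SVP in the gas phase. Beside that barrier stands a 21.0 kcal/mol reaction energy in electronic energy between the minima at the two ends of the path at M06-2X/def2-TZVP//B3LYP-D3(BJ)/def2-SVP in the gas phase. Set against B3LYP-D3(BJ)/def2-SVP, M06-2X/def2-TZVP//B3LYP-D3(BJ)/def2-SVP raises the barrier, counted from the minimum at the reactant end of the path, by 6.7 kcal/mol, both in electronic energy in the gas phase.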